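`C[C@@H:8]1[O:9][CH2:6]1`

Bond ledger for this step: C8-H6 forms, C6-H6 breaks and C8-C6 breaks. The whole reaction with labels is `C[C@@H:8]1[O:9][CH2:6]1>>C[CH2:8][O+:9]=[CH-:6]`.

Reading the reactant `C[C@@H:8]1[O:9][CH2:6]1` as drawn: C8, O9 and C6 make up a three-membered ring. C8 carries the methyl group. C6 is the methylene corner and holds H6. In the product `C[CH2:8][O+:9]=[CH-:6]` the ring is gone. The former H6 now stands on C8, which turns that carbon into the methylene of an ethyl group on O9. C6 is left with one hydrogen, is bonded to O9 alone, and is drawn with a formal negative charge next to a formal positive charge on O9. As drawn, C6-O9 rises to a double bond. So one hydrogen moves from one ring carbon to the neighbouring one while the carbon-carbon bond between them opens.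

At the saddle point three of the four named atoms form a ring, and a bond that changes lies outside that ring.

The saddle point and the minima on both sides were optimised at B3LYP-D3(BJ)/def2-SVP in the gas phase; every other level named below is a single point on those structures.

Questions to keep open for myself. How high is the barrier for a hydrogen shift that also opens the ring? What does the dispersion term do to it? What does going to the other level from the geometry's own level do to it?

Convention for these notes: what follows is electronic energy at B3LYP-D3(BJ)/def2-SVP in the gas phase wherever nothing else is named, with each barrier counted from the minimum at the reactant end of the path.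

Shifts, then the barriers. On the dispersion term: at B3LYP-D3(BJ)/def2-SVP, in electronic energy, the D3(BJ) dispersion term moves the barrier, counted from the minimum at the reactant end of the path, by 0.2 kcal/mol, which counts as about the same. Next the change of level: set against B3LYP-D3(BJ)/def2-SVP, ωB97M-V/def2-TZVP//B3LYP-D3(BJ)/def2-SVP lowers the barrier, counted from the minimum at the reactant end of the path, by 2.4 kcal/mol, both in electronic energy in the gas phase.

Now the barriers themselves, as the calculation has them: with the saddle point and the minima on both sides kept as optimised at B3LYP-D3(BJ)/def2-SVP, the barrier in electronic energy above the minimum at the reactant end of the path in the gas phase comes to 80.3 kcal/mol at B3LYP-D3(BJ)/def2-SVP, 80.5 kcal/mol at B3LYP/def2-SVP and 77.9 kcal/mol at ωB97M-V/def2-TZVP.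

The reaction energies get their own paragraph, same order of levels. For the geometry's own level the computed value is a reaction energy of 46.0 kcal/mol in electronic energy between the minima at the two ends of the path at B3LYP-D3(BJ)/def2-SVP in the gas phase. Leaving the dispersion term out, the step has a reaction energy of 46.1 kcal/mol in electronic energy between the minima at the two ends of the path at B3LYP/def2-SVP//B3LYP-D3(BJ)/def2-SVP in the gas phase. The remaining single point yields a reaction energy of 46.5 kcal/mol in electronic energy between the minima at the two ends of the path at ωB97M-V/def2-TZVP//B3LYP-D3(BJ)/def2-SVP in the gas phase.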